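What sits on the reacting atoms? In the nitrone `C/[N+:4]([O-:5])=[CH:2]/C1CC1`, C2 carries a hydrogen and a cyclopropyl group, N4 carries a methyl group and a formal positive charge, and O5 carries the formal negative charge. In the alkyne `FC(F)(F)[C:6]#[CH:8]`, C6 bears the trifluoromethyl group and C8 bears only a hydrogen.

Which bonds have to change to reach `C[N:4]1[O:5][C:6](C(F)(F)F)=[CH:8][C@H:2]1C1CC1`? C2-C8 forms and O5-C6 forms. C2-N4 drops to a single bond, and the triple bond of the alkyne is drawn as a double bond in the product. The product holds a ring of five atoms, with the trifluoromethyl group on the carbon next to oxygen.

What would one say about the energies from the structures alone? The forecaster reasoned that the trifluoromethyl group should pull down the accepting orbital of the alkyne and with it the barrier. It thought that this group would add little cost of its own, and that the hydrogen on the terminal carbon would leave that end open. The methyl and cyclopropyl groups of the nitrone were expected to be weak donors that would not get in the way of the new bonds. For the reaction energy, the forecaster argued that two pi bonds would be traded for two sigma bonds, so that the step should release a good deal of energy.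

How are the energies counted? The convention is this: unless something else is named, an energy here is an electronic energy at ωB97M-V/def2-TZVP on geometries from B3LYP-D3(BJ)/def2-SVP in the gas phase, and a barrier is counted from the separated molecules.

How high is the saddle point, with its reacting atoms in a ring of five? The calculation finds a barrier of 8.5 kcal/mol in electronic energy above the separated molecules at ωB97M-V/def2-TZVP//B3LYP-D3(BJ)/def2-SVP in the gas phase. On the height of the climb, the blind forecast of 14.0 kcal/mol for the barrier in electronic energy above the separated molecules at ωB97M-V/def2-TZVP//B3LYP-D3(BJ)/def2-SVP in the gas phase came out 5.5 kcal/mol too high.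

Where does the product lie? The isoxazoline ring comes with a reaction energy in electronic energy between the separate, relaxed molecules of the two sides at ωB97M-V/def2-TZVP//B3LYP-D3(BJ)/def2-SVP in the gas phase that comes to -54.4 kcal/mol. The blind forecast of -42.0 kcal/mol for the reaction energy in electronic energy between the separate, relaxed molecules of the two sides at ωB97M-V/def2-TZVP//B3LYP-D3(BJ)/def2-SVP in the gas phase came out 12.4 kcal/mol too high.

What do other levels make of the same geometries? Side by side, with the saddle point and the minima on both sides kept as optimised at B3LYP-D3(BJ)/def2-SVP, the barrier in electronic energy above the separated molecules in the gas phase comes to 4.2 kcal/mol at B3LYP-D3(BJ)/def2-SVP, 11.1 kcal/mol at B3LYP/6-31G(d), 2.7 kcal/mol at PBE0-D3(BJ)/def2-SVP, 6.3 kcal/mol at ωB97X-D/def2-SVP and 8.5 kcal/mol at ωB97M-V/def2-TZVP. Taken against the level of the geometry, set against B3LYP-D3(BJ)/def2-SVP, B3LYP/6-31G(d)//B3LYP-D3(BJ)/def2-SVP raises the barrier, counted from the separated molecules, by 6.9 kcal/mol, both in electronic energy in the gas phase. For the next functional, set against B3LYP-D3(BJ)/def2-SVP, PBE0-D3(BJ)/def2-SVP//B3LYP-D3(BJ)/def2-SVP lowers the barrier, counted from the separated molecules, by 1.5 kcal/mol, both in electronic energy in the gas phase. For the third, set against B3LYP-D3(BJ)/def2-SVP, ωB97X-D/def2-SVP//B3LYP-D3(BJ)/def2-SVP raises the barrier, counted from the separated molecules, by 2.1 kcal/mol, both in electronic energy in the gas phase.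

What does a surrounding medium do to the number? For acetonitrile, going from the gas phase to a conductor-like polarizable continuum model of acetonitrile at B3LYP-D3(BJ)/def2-SVP, in electronic energy, raises the barrier, counted from the separated molecules, by 2.4 kcal/mol. With the other model of that solvent, going from the gas phase to the SMD (solvation model based on density) continuum model of acetonitrile at B3LYP-D3(BJ)/def2-SVP, in electronic energy, raises the barrier, counted from the separated molecules, by 1.3 kcal/mol. For toluene, going from the gas phase to a conductor-like polarizable continuum model of toluene at B3LYP-D3(BJ)/def2-SVP, in electronic energy, raises the barrier, counted from the separated molecules, by 1.3 kcal/mol, and going from the gas phase to the SMD (solvation model based on density) continuum model of toluene at B3LYP-D3(BJ)/def2-SVP, in electronic energy, raises the barrier, counted from the separated molecules, by 1.1 kcal/mol.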